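Start with what hangs on the reacting atoms, straight off the drawing: `C=C/[CH:6]=[N+:7](/C)[O-:2].CCS(=O)(=O)[C:9]#[N:3]>>C=C[C@H:6]1[N:7](C)[O:2][C:9](S(=O)(=O)CC)=[N:3]1`. As drawn, from left to right, this step is a 1,3-dipolar cycloaddition of a nitrone to a nitrile.

In the nitrone, C6 carries one hydrogen and a vinyl group, and it is double-bonded to N7. N7 carries a methyl group and the formal plus charge. O2 sits on N7, carries the formal minus charge and has no substituent. That gives a three-atom chain, C6, N7, O2, with a vinyl group on one end, a methyl group in the middle and a bare oxygen on the other end. The vinyl group stays unlabelled, and its double bond is the same on both sides of the arrow.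

In the nitrile, C9 is triple-bonded to N3. C9 also carries the sulfur of an ethylsulfonyl group, so that sulfur, with its two oxygens and its ethyl group, stands directly on a reacting atom. N3 is terminal and carries nothing else. Neither molecule has a ring as drawn, and neither has a net charge.

Two bonds form. C6-N3 joins the nitrone carbon to the nitrile nitrogen, and O2-C9 joins the nitrone oxygen to the nitrile carbon. C6-N7 drops to a single bond, and N3-C9 goes from triple to double. At the saddle point the reacting atoms form a ring of five atoms.

The product has a new ring running C6, N7, O2, C9, N3. C6 is now a stereocentre bearing hydrogen, the vinyl group, N7 and N3. N7 is neutral and still bears its methyl group, and C9 still bears the ethylsulfonyl group.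

On geometries from B3LYP-D3(BJ)/def2-SVP throughout: electronic energies in the gas phase, with barriers from the separated molecules. 3.1 kcal/mol at B3LYP-D3(BJ)/def2-SVP, 6.7 kcal/mol at ωB97M-V/def2-TZVP: this step's barrier moves by +3.6 kcal/mol between the two. Among the 49 steps of its class computed alike the median move is +3.2 kcal/mol; between +1.3 kcal/mol and +4.0 kcal/mol lie eight of ten: this step lies inside that span. A next step of this class computed alike: its barrier at B3LYP-D3(BJ)/def2-SVP plus the class's median, give or take 1.9 kcal/mol, is what to expect at ωB97M-V/def2-TZVP: it held in eight of ten or more of these steps. For this step the sum is 6.3 kcal/mol and the barrier at ωB97M-V/def2-TZVP 6.7 kcal/mol: 0.4 kcal/mol apart, within the allowance; taken as it is, the barrier at B3LYP-D3(BJ)/def2-SVP misses that at ωB97M-V/def2-TZVP by 3.6 kcal/mol; this step is one of the 49 steps counted.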